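Which bonds have to be made and which broken in `CC(=O)[N-:4][N+:9](C)=[CH2:6].NC(=O)[CH:2]=[CH2:8]>>CC(=O)[N:4]1[N:9](C)[CH2:6][CH2:8][C@H:2]1C(N)=O`? The step drawn here, read from left to right, is a 1,3-dipolar cycloaddition of an azomethine imine to an alkene. C6-C8 forms between the methylene end of the azomethine imine `[CH2:6]=[N+:9](C)[N-:4]C(C)=O` and the methylene end of the alkene `[CH2:8]=[CH:2]C(N)=O`. N4-C2 forms between the acylated nitrogen and the alkene carbon that bears the carbamoyl group. C6-N9 drops to a single bond, and C8-C2 drops to a single bond. In the azomethine imine, N9 is the middle atom of the dipole, standing between N4 and C6. N4 carries the formal negative charge and an acetyl group, while N9 carries the formal positive charge and a methyl group. On the alkene side, C2 has one hydrogen besides the carbamoyl group. The product `CC(=O)[N:4]1[C@H:2](C(N)=O)[CH2:8][CH2:6][N:9]1C` contains every atom of both molecules, in a five-membered ring made up of N4, N9, C6, C8 and C2. Neither nitrogen carries a formal charge there, and C2 is drawn as a stereocentre with one configuration. All barriers rest on electronic energies from B3LYP-D3(BJ)/def2-SVP; every structure stays as optimised in the gas phase; a solvent model changes the energy alone; barriers are heights above the separated molecules. For this step the calculation gives a barrier of 5.0 kcal/mol in a conductor-like polarizable continuum model of acetonitrile and of 4.0 kcal/mol in the SMD (solvation model based on density) continuum model of acetonitrile: the change of model shifts the barrier by -1.0 kcal/mol. In the class as counted, 247 steps, a median shift of -0.7 kcal/mol is found, and a span of -1.2 kcal/mol to -0.4 kcal/mol for eight of ten; this step is one of the counted; it lies within that span. With a further step of the class in view, the barrier in the conductor-like model of acetonitrile less 0.7 kcal/mol serves as the estimate of the one in the SMD model of acetonitrile, in most cases within 0.5 kcal/mol, the farthest that the span runs from its median; the margin is on the shift alone, not on how true either model is; at 0.5 kcal/mol the margin is over half of the median's 0.7 kcal/mol: the rule says which way the barrier shifts rather than how far. With this step's own numbers the rule reads 5.0 kcal/mol less 0.7 kcal/mol, or 4.3 kcal/mol, beside 4.0 kcal/mol computed in the SMD model of acetonitrile, a distance of 0.3 kcal/mol, inside the margin; had nothing been taken off, 1.0 kcal/mol would lie between the two.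

How often such an estimate holds was counted on some computed cases of the class; for further cases it may hold less often.

On the same geometries the more reliable ωB97M-V/def2-TZVP puts this step's gas-phase barrier 7.2 kcal/mol higher than B3LYP-D3(BJ)/def2-SVP does.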